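`CC(=O)/[CH:3]=[N+:8](/C)[O-:6].c1ccc(C[C:4]#[CH:5])nc1`

Five atoms make up the ring in which the bonds change: C3, N8 and O6 of the nitrone, and C4 and C5 of the alkyne. The reaction as drawn is `CC(=O)/[CH:3]=[N+:8](/C)[O-:6].c1ccc(C[C:4]#[CH:5])nc1>>CC(=O)[C@H:3]1[N:8](C)[O:6][C:4](Cc2ccccn2)=[CH:5]1`. The step drawn here, read from left to right, is a 1,3-dipolar cycloaddition of a nitrone to an alkyne. In the nitrone, C3 carries the acetyl group and one hydrogen, N8 carries a methyl group and the formal positive charge, and O6 carries the formal negative charge. In the alkyne, C5 is the terminal carbon with its hydrogen, and C4 bears the methylene group that links the triple bond to the pyridine ring. Two bonds form. C3-C5 joins the nitrone carbon to the terminal alkyne carbon, and O6-C4 joins the nitrone oxygen to the internal alkyne carbon. The new ring runs from C3 through N8, O6, C4 and C5 and back to C3. In the drawn product, C3-N8 drops to a single bond, C5-C4 is a double bond, and N8 bears no formal charge. C3 ends up with four different groups: hydrogen, acetyl, N8 and C5. The transition state is s-trans: the non-reacting carbonyl group on C3 has its oxygen on the side of its bond to C3 away from the double bond C3-N8.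

The level is B3LYP-D3(BJ)/def2-SVP in the gas phase, the energies are given in electronic energy and a barrier is counted from the complex of the two partners, unless something else is named. The bond orders are of Wiberg's kind, in the IAO basis and the charges are IAO charges. The path runs in one stage. Where on this path does the transition state lie? The transition state lies at 39% of the stretch of the path in which the bonds change. How high is the barrier? The calculation gives a barrier that comes to 15.0 kcal/mol in electronic energy above the complex of the two partners at B3LYP-D3(BJ)/def2-SVP in the gas phase. Beside it stands a barrier that comes to 17.0 kcal/mol in electronic energy above the complex of the two partners at ωB97M-V/def2-TZVP//B3LYP-D3(BJ)/def2-SVP in the gas phase. How far have the two forming bonds come at the transition state? At the transition state the two forming bonds stand, on average, at 32% of their change in bond order; under 40% counts as early and over 60% as late, so it is early; the per cent of the stretch measures something else, the place on the way.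

The atoms to look at from here on are C3 and C5, and O6 and C4. 51% of the way along the stretch of the path in which the bonds change, the electronic energy at B3LYP-D3(BJ)/def2-SVP in the gas phase lies 12.7 kcal/mol above the complex of the two partners; C3-C5 measures 2.01 Å (bond order 0.52), O6-C4 measures 2.02 Å (0.45). The same two pairs of atoms, C3 with C5 and O6 with C4, are the ones to read at the next point. 99% of the way along that stretch, the energy lies at -32.9 kcal/mol; C3-C5 measures 1.55 Å (bond order 0.95), O6-C4 measures 1.45 Å (0.96). The point at 99% of that stretch is not the path's end: its energy stands 8.0 kcal/mol above the minimum at the product end of the path. The step as drawn has a -40.9 kcal/mol reaction energy in electronic energy between the minima at the two ends of the path at B3LYP-D3(BJ)/def2-SVP in the gas phase.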